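We put the step on the board with its reacting atoms labelled: `FC(F)(F)O[C:4]1=[C:3](Cl)[C@H:1]2CC[C@@H:5]1[C:8]2=[O:9]>>[O+:9]#[C-:8].FC(F)(F)O[C:4]1=[CH:5]CC[CH:1]=[C:3]1Cl`. Start on the left and read what sits where. C8 carries O9 as a ketone and is bonded to C1 and to C5, and each of those two carbons bears one hydrogen. C1 and C5 are linked on one side by a chain of two methylene groups, and on the other side by C3 and C4, which share a double bond. Chlorine sits on C3, beside C1. A trifluoromethoxy group sits on C4, beside C5. The two carbons that hold the bridge therefore have different neighbours, and the two bonds from C8 are different bonds as drawn. Counting around the carbons, we find a six-membered ring spanned by a bridging carbonyl group.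

Now the right-hand side. Carbon monoxide stands alone, made of C8 and O9, and everything else remains in the six-membered ring. Chlorine is on C3 on both sides of the reaction, and the trifluoromethoxy group is on C4 on both sides. C1-C8 breaks and C5-C8 breaks. No new pair of atoms is joined. C1-C3 rises to a double bond, C4-C5 rises to a double bond, and C3-C4 drops to a single bond. Between C8 and O9, the drawing goes from a double bond to a triple bond. The step drawn here, read from left to right, is a cheletropic loss of carbon monoxide from a cyclic ketone to a diene.

Two questions stand open on the board. Where along the path does the transition state lie? And do C1-C8 and C5-C8 change together, or one after the other?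

We fix our terms for the walk along the path. Bond orders are Wiberg bond orders in the IAO basis. What follows is electronic energy at B3LYP-D3(BJ)/def2-SVP in the gas phase wherever nothing else is named, with each barrier counted from the minimum at the reactant end of the path.

Our opening look goes to the bridge, where we read length and bond order side by side for each of the two bonds. At 2% of the stretch of the path in which the bonds change the electronic energy at B3LYP-D3(BJ)/def2-SVP in the gas phase is 9.6 kcal/mol above the minimum at the reactant end of the path, with C1-C8 at 1.62 Å (bond order 0.86), C5-C8 at 1.64 Å (0.84).

Next we look for the top of the climb. The transition state comes at 48% of the stretch of the path in which the bonds change, and judged by how far the bond changes have come, the transition state is central. For the height of that saddle point we have a barrier of 33.5 kcal/mol in electronic energy above the minimum at the reactant end of the path at B3LYP-D3(BJ)/def2-SVP in the gas phase, and beside it a barrier of 36.4 kcal/mol in electronic energy above the minimum at the reactant end of the path at ωB97M-V/def2-TZVP//B3LYP-D3(BJ)/def2-SVP in the gas phase.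

Back to the two bonds at the bridge, and to our second question. Along the path C5-C8 and C1-C8 change together.

Now we go over the barrier and read the bridge once more. At 97% of the stretch of the path in which the bonds change the electronic energy at B3LYP-D3(BJ)/def2-SVP in the gas phase is 18.5 kcal/mol above the minimum at the reactant end of the path, with C1-C8 at 2.63 Å (bond order 0.06), C5-C8 at 2.63 Å (0.05). The point at 97% of that stretch is not the path's end: its energy stands 12.1 kcal/mol above the minimum at the product end of the path. The calculation gives a reaction energy in electronic energy between the minima at the two ends of the path at B3LYP-D3(BJ)/def2-SVP in the gas phase that comes to 6.4 kcal/mol.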